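`N#Cc1ccc([N:4]=[N+:7]=[N-:2])cc1.c1coc([C:8]#[CH:3])n1`

What does exchanging the 4-cyanophenyl group on N4 for a methyl group do to the barrier and the transition state of this azide-alkyne cycloaddition?

The reaction as drawn for the 4-cyanophenyl member is `N#Cc1ccc([N:4]=[N+:7]=[N-:2])cc1.c1coc([C:8]#[CH:3])n1>>N#Cc1ccc(-[n:4]2[n:7][n:2][c:8](-c3ncco3)[cH:3]2)cc1`, and the methyl member starts from the azide `C[N:4]=[N+:7]=[N-:2]` with the same alkyne. The varied group sits directly on N4, the end nitrogen of the azide and an atom that takes on a new bond. On the alkyne, C3 carries a hydrogen and C8 carries the oxazole ring. Two bonds form, N4-C3 and N2-C8, and N2 stands two bonds away from N4 at the far end of the azide. The product is a triazole, a ring of five atoms.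

The forecaster assumed that the methyl group would give a plain reference azide. The forecaster reasoned that the 4-cyanophenyl group would pull two ways. Conjugation between ring and azide would be partly given up at the transition state, and that loss should raise the barrier. The forecaster argued that the cyano-bearing ring would also stabilize the negative charge gathering on N4 as N4-C3 forms. The forecaster judged that this second effect would outweigh the first. It expected the 4-cyanophenyl member to have the lower barrier, and it guessed a gap that the conjugation penalty would partly cancel.

Unless something else is named, barriers are counted from the separated molecules and given in electronic energy, in the gas phase, at ωB97M-V/def2-TZVP//B3LYP-D3(BJ)/def2-SVP. The blind forecast that the 4-cyanophenyl member would have the lower barrier does not hold: the barrier in electronic energy above the separated molecules at ωB97M-V/def2-TZVP//B3LYP-D3(BJ)/def2-SVP in the gas phase for the methyl member, 18.5 kcal/mol, is lower than that for the 4-cyanophenyl member, 19.7 kcal/mol. On the size of the gap, the blind forecast of 1.5 kcal/mol for the gap by which the 4-cyanophenyl member would lie below the other, both barriers taken in electronic energy above the separated molecules at ωB97M-V/def2-TZVP//B3LYP-D3(BJ)/def2-SVP in the gas phase, came out 2.7 kcal/mol too large. In the calculation, the barrier in electronic energy above the separated molecules at ωB97M-V/def2-TZVP//B3LYP-D3(BJ)/def2-SVP in the gas phase of the 4-cyanophenyl member lies 1.2 kcal/mol above that of the methyl member.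

Next come the two transition states, taken bond by bond. Start at the atom that carries the varied group, where the new bond is N4-C3. In the optimised structures, N4-C3 at the transition state of the 4-cyanophenyl member, 2.18 Å, is longer than that bond at the transition state of the methyl member, 2.12 Å. The other new bond, at the far end of the azide, is N2-C8. Across the pair, N2-C8 at the transition state of the 4-cyanophenyl member, 2.22 Å, is shorter than that bond at the transition state of the methyl member, 2.30 Å. Within each member the two distances can be set side by side. N4-C3 at the transition state of the 4-cyanophenyl member, 2.18 Å, is shorter than N2-C8, 2.22 Å, and N4-C3 at the transition state of the methyl member, 2.12 Å, is shorter than N2-C8, 2.30 Å.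

How far the bonds have come is the next point, and bond orders are Wiberg bond orders in the IAO basis, at B3LYP-D3(BJ)/def2-SVP. The mean share of their change in bond order that the two forming bonds have made at the transition state of the methyl member, 21%, and that at the transition state of the 4-cyanophenyl member, 22%, are about the same, and the transition state is early in both members. At the transition state of the 4-cyanophenyl member, N4-C3 and N2-C8 are about equally far along, and N4-C3 and N2-C8 are about equally far along at the transition state of the methyl member. The evenness of the two forming bonds has its own number, the synchronicity. Here the synchronicity at the transition state of the 4-cyanophenyl member, 0.98, is larger than that at the transition state of the methyl member, 0.89.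

The step ends in the triazoles `N#Cc1ccc(-n2cc(-c3ncco3)nn2)cc1` and `Cn1cc(-c2ncco2)nn1`. For these two products, the reaction energy in electronic energy between the separate, relaxed molecules of the two sides at ωB97M-V/def2-TZVP//B3LYP-D3(BJ)/def2-SVP in the gas phase for the methyl member, -79.3 kcal/mol, is lower than that for the 4-cyanophenyl member, -74.2 kcal/mol.

Does the barrier go along with the N2-C8 distance at the transition state?

In this pair the lower barrier in electronic energy above the separated molecules at ωB97M-V/def2-TZVP//B3LYP-D3(BJ)/def2-SVP in the gas phase goes with the longer N2-C8 distance at the transition state.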